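`CO[C@@H:2]1[CH:5]=[C:3](c2ccccn2)[C:4]1=O>>CO/[CH:2]=[CH:5]/[C:3](c1ccccn1)=[C:4]=O`

`CO[C@H:2]1[CH:5]=[C:3](C(=O)N(C)C)[C:4]1=O>>CO/[CH:2]=[CH:5]/[C:3](C(=O)N(C)C)=[C:4]=O`

The pair shown is made of two reactions of a single class: from left to right as drawn, an electrocyclic ring opening of a cyclobutenone to a vinylketene each time.

The 2-pyridyl member and the dimethylcarbamoyl member both start from a four-membered carbon ring of C2, C5, C3 and C4, in which C4 is a ketone carbon and C2 carries a methoxy group and one hydrogen. The left-hand side of each reaction is this cyclobutenone; the right-hand side is an open chain running from the methoxy group on C2 through C5 and C3 to C4, which now closes a ketene unit. The changes between the two sides are the same in both members. C4-C2 breaks, so the ring is gone. C3-C5 drops to a single bond, C5-C2 rises to a double bond, and C4-C3 rises to a double bond. The one group that is changed stands on C3. In the 2-pyridyl member it is a pyridine ring, attached through the carbon next to its nitrogen; in the dimethylcarbamoyl member it is a carbonyl carbon bearing a dimethylamino group. On both sides of each reaction this group is bonded directly to C3, an atom whose bonds change.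

The reaction energies compared are electronic ones, for the gas phase; which member has the lower, that is the more negative, reaction energy is said only for differences above 1.0 kcal/mol; right-hand side less left-hand side, taken between the reactant and the product, each at its lowest located minimum: that is either member's reaction energy; structures are not part of the comparison: reactants and products are those optimised at B3LYP-D3(BJ)/def2-SVP for both levels. At M06-2X/def2-TZVP the reaction energy of the 2-pyridyl member is -6.5 kcal/mol and that of the dimethylcarbamoyl member -8.4 kcal/mol; the dimethylcarbamoyl member's reaction energy is the lower of the two, by 1.9 kcal/mol. The reaction energies at ωB97M-V/def2-TZVP are -3.9 kcal/mol (the 2-pyridyl member) and -5.4 kcal/mol (the dimethylcarbamoyl member); the difference comes to 1.5 kcal/mol, and the lower value belongs to the dimethylcarbamoyl member. The difference, the dimethylcarbamoyl member's reaction energy less the 2-pyridyl member's, is what a formal exchange would cost or give: the dimethylcarbamoyl member's reaction forwards together with the 2-pyridyl member's backwards. As the level changes, the 2-pyridyl member's reaction energy shifts by +2.6 kcal/mol, the dimethylcarbamoyl member's by +3.0 kcal/mol; that takes the difference from -1.9 kcal/mol to -1.5 kcal/mol: a change of 0.4 kcal/mol. For 350 pairs from 307 reactions of the class, by size, reaction energies shift by 2.4 kcal/mol in the median and differences change by 0.3 kcal/mol; eight in ten differences change by no more than 0.6 kcal/mol; a lower member is named at M06-2X/def2-TZVP in 247 pairs; at ωB97M-V/def2-TZVP that member stays lower in 229, gives way in none, and the call is too close in 18; this pair was itself counted. Given a further pair from this class, no correction is applied: the difference at M06-2X/def2-TZVP is taken over at ωB97M-V/def2-TZVP, and eight times out of ten that misses by 0.6 kcal/mol or less; of the 247 ranked pairs the ranking survives in 229; single reaction energies are shifted at least twice as much, 2.4 kcal/mol against 0.3 kcal/mol in the median; the 0.6 kcal/mol reflects how the differences scatter, not how accurate either level is. The rule, applied to this pair, misses by 0.4 kcal/mol, within the 0.6 kcal/mol allowed; at M06-2X/def2-TZVP as at ωB97M-V/def2-TZVP, the lower reaction energy belongs to the dimethylcarbamoyl member.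

How often such an estimate holds was counted on some computed cases of the class; for further cases it may hold less often.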